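Bonds to make and break, read off `CC(=O)[N:6]=[S@@:4](C1CC1)[CH2:5][CH:7]=[CH2:1]>>CC(=O)[N:6]([CH2:1][CH:7]=[CH2:5])[S:4]C1CC1`: C1-N6 forms and C5-S4 breaks. As drawn, from left to right, this step is a [2,3] rearrangement of an allyl sulfilimine to an N-allyl sulfenamide. Notes to self on the reactant `[CH2:1]=[CH:7][CH2:5][S@@:4](=[N:6]C(C)=O)C1CC1`: S4 is a stereocentre as drawn and carries three groups, namely a cyclopropyl ring, the allyl chain through C5, and N6 by a double bond. N6 bears an acetyl group, attached through its carbonyl carbon. The allyl chain runs C5, C7, C1: C5 is the methylene on sulfur, C7 is the inner carbon with one hydrogen, and C1 is the terminal methylene, double-bonded to C7. N6 ends up on C1, the chain end remote from S4 in the reactant. C1-C7 drops to a single bond and C7-C5 rises to a double bond. In the product `[CH2:5]=[CH:7][CH2:1][N:6]([S:4]C1CC1)C(C)=O`, N6 bears the acetyl group, S4 and the allyl chain through C1, with C5 as the new terminal methylene; S4 bears N6 and the cyclopropyl ring, and the sulfur-nitrogen bond is drawn single. Geometries from B3LYP-D3(BJ)/def2-SVP; on them electronic energies in the gas phase, barriers from the reactant at its lowest located minimum. The barrier of this step: 16.9 kcal/mol at B3LYP/def2-SVP; 13.9 kcal/mol at B3LYP-D3(BJ)/def2-SVP; the move, -3.0 kcal/mol. In its class 70 steps are computed alike, median move -2.0 kcal/mol; between -3.3 kcal/mol and -0.8 kcal/mol fall eight of ten moves: this step lies inside that span. The B3LYP-D3(BJ)/def2-SVP barrier of a next step computed alike is estimated from its B3LYP/def2-SVP barrier by adding the class's median, and 1.3 kcal/mol is the allowance: no fewer than eight of ten counted steps lay within the allowance. Left as it stands, this step's 16.9 kcal/mol at B3LYP/def2-SVP lies 3.0 kcal/mol from its barrier at B3LYP-D3(BJ)/def2-SVP; the sum with the median is 14.9 kcal/mol, 1.0 kcal/mol the distance left: within the allowance. This step is itself among the 70 steps counted. B3LYP-D3(BJ)/def2-SVP puts this step's barrier too low: on the same geometries ωB97M-V/def2-TZVP gives 25.3 kcal/mol.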